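On seeing `C[C@@:4]1(c2ccoc2)[CH2:6][O:5][C:8]1=O>>C[C:4](c1ccoc1)=[C:8]=O.[CH2:6]=[O:5]`, the forecaster pictured a lactone ring coming apart into two unsaturated fragments. As drawn, from left to right, this step is a [2+2] cycloreversion of a beta-lactone to a ketene and a carbonyl compound. The ring of the lactone has four members. C4 bears a methyl group and a furyl group and is bonded to C6 and to the carbonyl carbon C8, while O5 links C6 to C8. Read from the drawing, C4-C6 and O5-C8 break, C4-C8 rises to a double bond in the ketene and C6-O5 rises to a double bond in the carbonyl compound.

The forecaster reasoned that the two ring bonds would break to very different extents. It expected C4-C6 to stretch a long way at the saddle point and O5-C8 to lengthen only moderately. The furyl group on C4 should spread out whatever partial positive or radical character gathered there as C4-C6 stretched, and the methyl group should add a small help of the same kind. Neither group was expected to assist the cleavage of O5-C8, so that bond should stay short at the saddle point. The forecaster judged the transition state to be central because it expected the cleavage to be so unequal. The forecaster argued that two strong ring bonds would be traded for two pi bonds, and that the ketene would be a high-energy species. It concluded that the step would run uphill and that the barrier would stand above the energy of the two fragments.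

The calculation now takes these questions one at a time. As a convention for what comes next, energies are given in electronic energy at PBE0-D3(BJ)/def2-TZVP//B3LYP-D3(BJ)/def2-SVP in the gas phase, unless something else is named, and a barrier is counted from the minimum at the reactant end of the path. The climb out of the lactone comes to a barrier of 61.7 kcal/mol in electronic energy above the minimum at the reactant end of the path at PBE0-D3(BJ)/def2-TZVP//B3LYP-D3(BJ)/def2-SVP in the gas phase. The blind forecast of 55.0 kcal/mol for the barrier in electronic energy above the minimum at the reactant end of the path at PBE0-D3(BJ)/def2-TZVP//B3LYP-D3(BJ)/def2-SVP in the gas phase lies 6.7 kcal/mol under the calculated value. Next comes a 38.0 kcal/mol reaction energy in electronic energy between the minima at the two ends of the path at PBE0-D3(BJ)/def2-TZVP//B3LYP-D3(BJ)/def2-SVP in the gas phase. The path has a single stage.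

The geometry of the ring bonds is the next matter. In the optimised structures, the ring bond between the two carbons runs from C4-C6 at 1.55 Å at the reactant end of the path to C4-C6 at 2.35 Å at the transition state. The forecast of 2.28 Å for C4-C6 is 0.07 Å shorter than the calculated value and counts as a hit. On the oxygen side of the ring, the path takes the bond from O5-C8 at 1.36 Å at the reactant end of the path to O5-C8 at 1.84 Å at the transition state. The forecast of 1.75 Å for O5-C8 is 0.09 Å shorter than the calculated value and counts as a hit.

For the electronic description, the charges are IAO charges and the bond orders are of Wiberg's kind, in the IAO basis, at B3LYP-D3(BJ)/def2-SVP. One mode carries the motion along the path, with a single imaginary frequency of 476i cm-1. C4-C6 makes up 18% of the stretching of the two breaking bonds in the imaginary mode, and O5-C8 makes up 82% of the stretching of the two breaking bonds in the imaginary mode. For the methylene carbon the calculation has -0.04 e on C6 at the reactant end of the path and 0.10 e on C6 at the transition state. The ring oxygen carries -0.35 e on O5 at the reactant end of the path and -0.40 e on O5 at the transition state. The two ring bonds on their way out carry a C4-C6 bond order of 0.29 and an O5-C8 bond order of 0.39. The other two bonds carry a C4-C8 bond order of 1.32 and a C6-O5 bond order of 1.45. How far have the ring bonds travelled? C4-C6 has covered 71% of the way to its product bond order, and O5-C8 has covered 64% of the way to its product bond order. On average the two breaking bonds stand at 67% of their change in bond order. The blind forecast that the transition state would be central does not hold: the saddle point is late.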